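`N[CH2:9][N:3]=[CH2:5]>>N[CH:9]=[N+:3]=[CH-:5].[H][H]` sets out the case. As drawn, the reactant is an open chain in which an amino group sits on a saturated carbon, and that carbon is singly bonded to the nitrogen of a terminal imine with a methylene end. Two carbon-hydrogen bonds, C5-H5 and C9-H9, break, the H5-H9 bond forms, and dihydrogen leaves a cumulated chain with formal charges on nitrogen and on the terminal carbon.

In the calculation the product end of the path is one complex in which the product molecules lie side by side.

In the order reactant end of the path, transition state, product end, the bonds that change have these Wiberg orders (IAO basis, at B3LYP-D3(BJ)/def2-SVP): H5-H9 0.01, 0.64, 0.98; C5-H5 0.93, 0.33, 0.02; C9-H9 0.92, 0.22, 0.00; C9-N3 1.01, 1.34, 1.60.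

A synchronicity of 1 would mean that the bonds that form or break (H5-H9, C5-H5 and C9-H9) have all gone through the same share of their change in bond order at the transition state; it is 0.95, and the bonds that only change their order are not counted in it.

Again reactant end, transition state, product end of the path: the named atoms' IAO charges, at B3LYP-D3(BJ)/def2-SVP, in e: C5 -0.11, -0.17, -0.25; H5 0.09, 0.04, 0.02; H9 0.06, -0.13, -0.04; C9 -0.02, 0.07, 0.03; N3 -0.24, -0.17, -0.07.

H9 is the hydrogen on C9, the saturated carbon that carries the amino group and is bonded to the imine nitrogen N3; among the atoms of the reacting chain, the largest shift toward negative charge among the named atoms on the way to the transition state is H9's: 0.19 e. In the drawing H9 is held by C9 on the reactant side and by H5, the hydrogen of the methylene end, on the product side.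

Reactant end of the path, transition state, product end: in that order, the sum of the Wiberg orders of the changing bonds that end at one atom: H9 (H5-H9 and C9-H9): 0.93, 0.86, 0.98, the transition state's neither the lowest nor the highest of the three by as much as 0.10.

For the release of dihydrogen from the two carbon atoms that flank N3, the calculation finds a barrier of 70.9 kcal/mol in electronic energy above the minimum at the reactant end of the path at ωB97M-V/def2-TZVP//B3LYP-D3(BJ)/def2-SVP in the gas phase.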